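We stand where the forecaster stood. It could see the structures, the bonds that change, the level, the medium and what was asked, and it could see no number from the calculation. On the board we write `O=[c:9]1[o:6][n:5][c:8](-[c:3]2ccc(C(F)F)nc2)[o:1]1>>O=[C:9]=[O:6].FC(F)c1cc[c:3]([N:5]=[C:8]=[O:1])cn1`. As drawn, from left to right, this step is a loss of carbon dioxide from a dioxazolone to an isocyanate (the Lossen type).

Let us walk through the drawing slowly. The dioxazolone is a five-membered ring. Going round it we pass C9, O6, N5, C8 and O1, with a carbonyl oxygen on C9 and the pyridine ring joined to C8 through C3. That pyridine ring also carries the difluoromethyl group. The drawing tells us that N5-O6, C9-O1 and C3-C8 break and that C3-N5 forms. C8-O1 rises to a double bond, and so does O6-C9. C9 and O6 leave with the carbonyl oxygen as carbon dioxide, and the isocyanate keeps N5, C8 and O1 on the pyridine ring.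

The forecaster pictured one fragmentation in which C3 would bridge C8 and N5 while the carbon dioxide would depart. The forecaster expected a large driving force from the new cumulated double bonds. It reasoned that the ring would have to be pried open and that the pyridyl group would have to be partly transferred. It thought the electron-poor pyridine would be a reluctant migrating group, and it expected that to push the barrier up a little. The forecaster judged from these costs what the barrier should be and committed to a figure. The forecaster reasoned that a bridged migration would leave C3-N5 only partly made. The forecaster expected C9-O1 to be stretched but not yet gone. The forecaster concluded that the transition state would be central, with the breaking bonds partly broken and the new bond partly formed.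

Now we turn to the calculation, and one convention goes on the board: what follows is electronic energy at ωB97M-V/def2-TZVP on geometries from B3LYP-D3(BJ)/def2-SVP in the gas phase wherever nothing else is named, with each barrier counted from the minimum at the reactant end of the path. How high is the climb? It comes to a 44.9 kcal/mol barrier in electronic energy above the minimum at the reactant end of the path at ωB97M-V/def2-TZVP//B3LYP-D3(BJ)/def2-SVP in the gas phase. The blind forecast of 37.0 kcal/mol for the barrier in electronic energy above the minimum at the reactant end of the path at ωB97M-V/def2-TZVP//B3LYP-D3(BJ)/def2-SVP in the gas phase came out 7.9 kcal/mol too low. Across the whole step, the calculation has a reaction energy of -42.2 kcal/mol in electronic energy between the minima at the two ends of the path at ωB97M-V/def2-TZVP//B3LYP-D3(BJ)/def2-SVP in the gas phase.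

What does the saddle point look like? The optimised structure carries a single imaginary frequency of 389i cm-1. For the bond that forms, it has C3-N5 at 2.16 Å at the transition state, set against C3-N5 at 1.38 Å at the product end of the path. The blind forecast of 2.05 Å for C3-N5 at the transition state came out 0.11 Å too short, which counts as a hit. For the ring bond at the departing carbon, we write C9-O1 at 1.39 Å at the reactant end of the path and then C9-O1 at 2.20 Å at the transition state. The forecast of 1.80 Å for C9-O1 came out 0.40 Å too short. The nitrogen-oxygen ring bond opens from N5-O6 at 1.40 Å at the reactant end of the path to N5-O6 at 1.91 Å at the transition state. The link between the pyridine ring and the old ring runs from C3-C8 at 1.46 Å at the reactant end of the path to C3-C8 at 1.53 Å at the transition state. Turning to the motion across the saddle, of the stretching of the four forming and breaking bonds in the imaginary mode, N5-O6 makes up 44%. Of the stretching of the four forming and breaking bonds in the imaginary mode, C9-O1 makes up 35%, and of the stretching of the four forming and breaking bonds in the imaginary mode, C3-N5 makes up 20%.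

Next we need a yardstick for the electrons: the charges are IAO charges and the bond orders are of Wiberg's kind, in the IAO basis, at B3LYP-D3(BJ)/def2-SVP. On the ring oxygen that stays with the isocyanate, we compare O1 with a charge of -0.30 e at the reactant end of the path with O1 with a charge of -0.47 e at the transition state. On the oxygen that joins the carbon dioxide, we compare O6 with a charge of -0.21 e at the reactant end of the path with O6 with a charge of -0.29 e at the transition state. At the departing carbon, we set C9 with a charge of 0.64 e at the reactant end of the path beside C9 with a charge of 0.68 e at the transition state.

Two carbon-oxygen bonds come next, and we read a C8-O1 bond order of 1.53 and an O6-C9 bond order of 1.68. Among the breaking bonds, the bond order of N5-O6 at the transition state, 0.36, is larger than that of C9-O1, 0.17, and the bond order of C3-C8 at the transition state, 0.85, is larger than that of N5-O6, 0.36.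

And how far has each bond come? At the migrating carbon, C3-N5 has made 13% of its change in bond order at the transition state, and C3-C8 has made 20% of its change in bond order. In the ring, N5-O6 has made 64% of its change in bond order, and C9-O1 has made 83% of its change in bond order. On average the four forming and breaking bonds stand at 45% of their change in bond order, with a synchronicity of 0.58 at the transition state. Along the path the bonds change in one stage. The blind forecast that the transition state would be central holds: this is a central transition state.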